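`COC(OC)/[C:6](C)=[S+:4]/[O-:3].FC(F)(F)[C:7]#[C:5]C(F)(F)F>>COC(OC)[C@:6]1(C)[S:4][O:3][C:5](C(F)(F)F)=[C:7]1C(F)(F)F`

`CC(C)(C)/[C:6](C)=[S+:4]/[O-:3].FC(F)(F)[C:7]#[C:5]C(F)(F)F>>CC(C)(C)[C@@:6]1(C)[S:4][O:3][C:5](C(F)(F)F)=[C:7]1C(F)(F)F`

One class holds both reactions shown: taken from left to right as drawn, either one is a 1,3-dipolar cycloaddition of a sulfine (a thiocarbonyl oxide) to an alkyne.

In the dimethoxymethyl member and the tert-butyl member alike, the left-hand side holds the same alkyne, with C5 triple-bonded to C7 and a trifluoromethyl group on each of those two carbons. Beside it stands a sulfine: C6 is double-bonded to S4, S4 carries O3, and the drawing puts a plus charge on S4 and a minus charge on O3. C6 also bears a methyl group. On the right-hand side each member has one molecule, a five-membered ring running C6, S4, O3, C5, C7 and back to C6. Two bonds are new: C6-C7 forms, joining the sulfine carbon to one alkyne carbon, and O3-C5 forms, joining the sulfine oxygen to the other. No link between two atoms is gone outright. C6-S4 drops to a single bond, C7-C5 is a double bond in the ring, and the two formal charges are absent from the right-hand side. The one group that is changed sits on C6: a dimethoxymethyl group in the dimethoxymethyl member, a tert-butyl group in the tert-butyl member. C6 is an atom whose bonds change, so the group stands directly on such an atom: on the left-hand side on the sulfine carbon, on the right-hand side on the ring carbon bonded to S4 and C7.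

Structures are not part of the comparison: reactants and products are those optimised at B3LYP-D3(BJ)/def2-SVP for both levels; which member has the lower, that is the more negative, reaction energy is said only for differences above 1.0 kcal/mol; neither the kind of energy nor the medium changes: each number is an electronic reaction energy in the gas phase; for both members the reaction energy is taken between the separate, relaxed molecules of the two sides, right-hand side less left-hand side.

The dimethoxymethyl member's reaction energy at B3LYP-D3(BJ)/def2-SVP amounts to -69.9 kcal/mol, the tert-butyl member's to -66.0 kcal/mol; the difference comes to 3.9 kcal/mol, and the lower value belongs to the dimethoxymethyl member.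

At ωB97M-V/def2-TZVP the dimethoxymethyl member shows a reaction energy of -57.3 kcal/mol, the tert-butyl member one of -54.1 kcal/mol; the difference comes to 3.2 kcal/mol, and the lower value belongs to the dimethoxymethyl member.

On paper, the tert-butyl member's reaction forwards and the dimethoxymethyl member's backwards add up to an exchange, whose energy is the tert-butyl member's reaction energy less the dimethoxymethyl member's.

Between B3LYP-D3(BJ)/def2-SVP and ωB97M-V/def2-TZVP the shifts in reaction energy are +12.6 kcal/mol for the dimethoxymethyl member, +11.9 kcal/mol for the tert-butyl member; that takes the difference from +3.9 kcal/mol to +3.2 kcal/mol: a change of 0.7 kcal/mol.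

The count for this class covers 566 pairs built from 461 reactions: a reaction energy shifts by 11.6 kcal/mol in the median, a difference by 0.6 kcal/mol (sizes only); eight in ten differences change by 1.8 kcal/mol at most; of 435 pairs with a lower member at B3LYP-D3(BJ)/def2-SVP, that member is still the lower at ωB97M-V/def2-TZVP in 374, the other one in none, and the call is too close in 61; that count includes this pair.

If a further pair from the class is to be judged, take the difference as it stands at B3LYP-D3(BJ)/def2-SVP and use that value at ωB97M-V/def2-TZVP: eight pairs out of ten stay within 1.8 kcal/mol; of the 435 ranked pairs the ranking survives in 374; the 0.6 kcal/mol of a difference compares with 11.6 kcal/mol for a reaction energy on its own: at least double; what is measured is the change of level, not the error of either level.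

Carried over unchanged, this pair's difference would be off by 0.7 kcal/mol, within the 1.8 kcal/mol allowed; at B3LYP-D3(BJ)/def2-SVP as at ωB97M-V/def2-TZVP, the lower reaction energy belongs to the dimethoxymethyl member.

How often such an estimate holds was counted on some computed cases of the class; for further cases it may hold less often.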